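Start with the groups at the reacting atoms, as drawn in `C1=[N:7][CH2:4][CH2:5]CO1>>C(OC[CH3:5])=[N+:7]=[CH-:4]`: C4 is a methylene carbon with N7 on one side and the methylene carbon C5 on the other. Sorted by what happens to the bonds, this step stands with steps that start from one molecule, from two public data sets, recomputed at one level, in which likewise a carbon-hydrogen bond forms, a carbon-carbon bond breaks, a carbon-hydrogen bond breaks and a carbon-nitrogen single bond becomes a double bond. Of a structure only the changing bonds, and which of them have an atom in common, decide on membership; 10 non-hydrogen atoms is the largest member's size. What is the molecule on the left? You are looking at a six-membered ring of one oxygen, one nitrogen and four carbons. One ring carbon stands between the oxygen and N7, bears one hydrogen and is joined to N7 by a double bond. Beyond C5 stands a third methylene carbon, bonded to the ring oxygen. What else do C4 and C5 carry? Only hydrogens: H4 and another hydrogen on C4, two hydrogens on C5. Now, which bonds change? H4 starts on C4 and ends on C5: C4-H4 breaks and C5-H4 forms. C5-C4 breaks too, and that opens the ring. N7-C4 rises to a double bond. And what do you have on the right? You have an open chain in which N7 stands between two double bonds and carries a formal positive charge. C4 is a terminal carbon with one hydrogen and a formal negative charge. C5, bearing H4, is the methyl end of an ethoxy group. B3LYP-D3(BJ)/def2-SVP for energies, geometries and harmonic frequencies alike, an ideal gas at 298.15 K and 1 atm; in this class one molecule passes through the saddle point, and barriers count from the minimum at the reactant end of the path. From electronic to Gibbs free energy a barrier adds three changes: zero-point energy, thermal enthalpy, and entropy times minus the temperature. This step's barrier goes from 81.8 kcal/mol in electronic energy to 76.1 kcal/mol in free energy: by -5.7 kcal/mol. A lone molecule gives up neither its translation nor much of its rotation on the way up, so the entropy term stays small: -0.8 kcal/mol. 89 of this class's steps give a median correction of -5.5 kcal/mol; their middle four fifths span -6.4 kcal/mol to -4.3 kcal/mol; the step told here lies inside that range. The rule to carry over: electronic barrier less 5.5 kcal/mol gives the barrier in free energy, within 1.2 kcal/mol for at least four in five counted steps. The rule's answer for this step is 76.3 kcal/mol, the calculated barrier 76.1 kcal/mol; they part by 0.2 kcal/mol: inside the margin. With the geometries unchanged, a better level, ωB97M-V/def2-TZVP, gives this step an electronic barrier of 89.2 kcal/mol.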